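The labelled structure `FC(F)(F)[C:3]1=[N:4][C@H:5](F)[CH2:9]1` carries a trifluoromethyl group on C3, the carbon of the C3-N4 double bond, and both a fluorine and a hydrogen on C5, which is bonded to N4; C9 is a methylene that links C3 and C5. The ring of this molecule has four members. The step under discussion is `FC(F)(F)[C:3]1=[N:4][C@H:5](F)[CH2:9]1>>FC(F)(F)[C:3](=[CH2:9])/[N:4]=[CH:5]\F`. As drawn, from left to right, this step is a four-electron ring opening of a 1-azetine. As drawn, C9-C5 breaks, C9-C3 rises to a double bond, N4-C5 rises to a double bond, and C3-N4 drops to a single bond. In `[CH2:9]=[C:3](/[N:4]=[CH:5]\F)C(F)(F)F` the trifluoromethyl group remains on C3 and the fluorine remains on C5.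

How high is the saddle point between these two structures? What becomes of that height when the kind of energy or the starting point of the count is changed? And where does the path end in energy?

What follows is electronic energy at ωB97M-V/def2-TZVP on geometries from B3LYP-D3(BJ)/def2-SVP in the gas phase wherever nothing else is named, with each barrier counted from the reactant at its lowest located minimum. On this footing the calculation finds a barrier of 44.6 kcal/mol in electronic energy above the reactant at its lowest located minimum at ωB97M-V/def2-TZVP//B3LYP-D3(BJ)/def2-SVP in the gas phase. Next in the sequence of energies comes a barrier of 42.6 kcal/mol in electronic energy with zero-point energy above the reactant at its lowest located minimum at ωB97M-V/def2-TZVP//B3LYP-D3(BJ)/def2-SVP in the gas phase.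

The enthalpy of activation is the difference in enthalpy between the saddle point and the reactant, which is the heat taken up at constant pressure in reaching the saddle point. For this quantity the step has a barrier of 42.6 kcal/mol in enthalpy above the reactant at its lowest located minimum at ωB97M-V/def2-TZVP//B3LYP-D3(BJ)/def2-SVP in the gas phase.

Free energy is the next kind to consider, and here the step shows a barrier of 42.1 kcal/mol in free energy (harmonic, 1 atm) above the reactant at its lowest located minimum at ωB97M-V/def2-TZVP//B3LYP-D3(BJ)/def2-SVP in the gas phase. Going from electronic energy to free energy (harmonic, 1 atm) at B3LYP-D3(BJ)/def2-SVP in the gas phase lowers the barrier, counted from the reactant at its lowest located minimum, by 2.5 kcal/mol. The treatment of the low modes brings a further entry, a barrier of 42.4 kcal/mol in free energy (low modes after Grimme, 1 atm) above the reactant at its lowest located minimum at ωB97M-V/def2-TZVP//B3LYP-D3(BJ)/def2-SVP in the gas phase. The choice of standard state yields a barrier of 42.1 kcal/mol in free energy (harmonic, 1 M) above the reactant at its lowest located minimum at ωB97M-V/def2-TZVP//B3LYP-D3(BJ)/def2-SVP in the gas phase and a barrier of 42.4 kcal/mol in free energy (low modes after Grimme, 1 M) above the reactant at its lowest located minimum at ωB97M-V/def2-TZVP//B3LYP-D3(BJ)/def2-SVP in the gas phase.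

From where is the count taken? The step has one reactant, and no complex of two partners enters the question. The end of the path offers a starting point of its own, with a barrier of 44.6 kcal/mol in electronic energy above the minimum at the reactant end of the path at ωB97M-V/def2-TZVP//B3LYP-D3(BJ)/def2-SVP in the gas phase.

What remains is the destination of the step. The path has a reaction energy of -8.0 kcal/mol in electronic energy between the minima at the two ends of the path at ωB97M-V/def2-TZVP//B3LYP-D3(BJ)/def2-SVP in the gas phase. The same path carries a reaction energy of -13.1 kcal/mol in electronic energy between the minima at the two ends of the path at B3LYP-D3(BJ)/def2-SVP in the gas phase.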